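The forecaster thought first of the six-membered carbon ring and of the two-carbon bridge across it. The step as drawn runs `COC(=O)[C:7]1=[C:8](c2ncco2)[C@H:3]2[CH:2]=[CH:6][C@@H:1]1[CH2:5][CH2:11]2>>COC(=O)[c:7]1[c:8](-c2ncco2)[cH:3][cH:2][cH:6][cH:1]1.[CH2:5]=[CH2:11]`.

The step drawn here, read from left to right, is a retro-Diels-Alder loss of an alkene from a bicyclooctadiene to an arene.

What can be read off the structures? The bridge joins C1 to C3 through C5 and C11. C7 and C8 share one double bond of the ring, and C2 and C6 share the other. C7 carries the ester group and C8 carries the oxazole ring. C3-C11 and C1-C5 break, and C5-C11 rises to a double bond. Loss of the bridge leaves a benzene ring with the ester group and the oxazole ring on neighbouring carbons.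

How high should the barrier be? The forecaster reasoned that the new benzene ring would supply a very large driving force. It expected that gain to lower the crest of the barrier. It also reasoned that two strong carbon-carbon bonds would have to lengthen at once before the gain could be collected.

How should the two breaking bonds compare? The forecaster judged that the ester group and the oxazole ring would have a mild effect, since neither would sit directly on a breaking bond. Both bonds should stretch nearly alike, with C1-C5 marginally the longer. The forecaster reasoned that the ester group would help radical-like character at C1 a little better, which is probably mistaken, since the ester sits on C7, the middle carbon of the allyl unit, and such a radical would spread to C8 instead.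

Where should the transition state lie? The forecaster concluded that so large a driving force should make it early.

What does the climb come to? The level is ωB97M-V/def2-TZVP//B3LYP-D3(BJ)/def2-SVP in the gas phase and the energies are given in electronic energy, unless something else is named; a barrier is counted from the reactant at its lowest located minimum. The calculation gives a barrier of 35.6 kcal/mol in electronic energy above the reactant at its lowest located minimum at ωB97M-V/def2-TZVP//B3LYP-D3(BJ)/def2-SVP in the gas phase. The blind forecast of 33.0 kcal/mol for the barrier in electronic energy above the reactant at its lowest located minimum at ωB97M-V/def2-TZVP//B3LYP-D3(BJ)/def2-SVP in the gas phase came out 2.6 kcal/mol too low.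

And the step as a whole? Its energy comes to a 4.9 kcal/mol reaction energy in electronic energy between the separate, relaxed molecules of the two sides at ωB97M-V/def2-TZVP//B3LYP-D3(BJ)/def2-SVP in the gas phase. In electronic energy at this level, the step is less favourable than the forecast of a very large driving force implied.

What kind of saddle point connects the two sides? The optimised structure has a single imaginary frequency of 541i cm-1. C3-C11 makes up 49% of the stretching of the two breaking bonds in the imaginary mode, and C1-C5 makes up 51% of the stretching of the two breaking bonds in the imaginary mode. The path runs in one stage, and along the path C3-C11 and C1-C5 change together.

How far do the breaking bonds stretch? The computed structures have C3-C11 at 1.57 Å at the reactant end of the path and C3-C11 at 2.12 Å at the transition state. The forecast of 2.18 Å for C3-C11 came out 0.06 Å too long, which counts as a hit. The partner bond shows C1-C5 at 1.57 Å at the reactant end of the path and C1-C5 at 2.10 Å at the transition state. The forecast of 2.22 Å for C1-C5 came out 0.12 Å too long, which counts as a hit.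

What has happened to the bonding at that point? For this question, bond orders are Wiberg bond orders in the IAO basis and charges are IAO charges, at B3LYP-D3(BJ)/def2-SVP. The bond order of C3-C11 at the transition state, 0.46, and that of C1-C5, 0.47, are about the same. The departing pair of carbons shows a bond order of 1.43 for C5-C11 at the transition state. The two drawn double bonds of the ring show a bond order of 1.51 for C8-C7 and a bond order of 1.66 for C6-C2. At one bridgehead the ring has a bond order of 1.17 for C3-C8 and a bond order of 1.22 for C3-C2. At the other it has a bond order of 1.18 for C7-C1 and a bond order of 1.21 for C1-C6.

How far along is the step at the crest? The two breaking bonds have made 51% of their change in bond order on average, and C3-C11 and C1-C5 are about equally far along at the transition state. The blind forecast that the transition state would be early does not hold: the saddle point is central.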